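The reactant `C[C:7]1=[CH:5][C:8](C)(O)[N:2]=[N:1]1` is a ring of five atoms. C8 carries a methyl group and a hydroxyl group and is joined to C5 on one side and to N2 on the other. C7 carries a methyl group, C5 a hydrogen, and N1 sits between N2 and C7.

Which bonds must go? C7-N1 breaks and C8-C5 breaks. The ring then falls into two molecules: `C[C:8](O)=[N+:2]=[N-:1]`, which keeps C8 with its two groups and both nitrogen atoms, and `C[C:7]#[CH:5]`, which keeps C7 and C5. The five reacting atoms are the ring atoms themselves.

What would one expect for the height of the climb? The forecaster reasoned that the reverse reaction, the joining of the two fragments, should release energy over a small barrier of its own. The ring opening would then have to pay both amounts. The forecaster thought that the oxygen lone pair on C8 could stabilise the nitrogen-bearing fragment and so reduce the cost, but was probably mistaken, since a lone-pair donor on the electron-rich carbon of a diazo compound is usually destabilising. It still expected a demanding step, since two ring bonds would have to be given up for a fragment of high energy.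

What would one expect for the course of the path? The forecaster argued that C8 would be the nucleophilic end of the nitrogen-bearing fragment when the ring is built, so that its bond to C5 should be the more developed one there. Read backwards, C7-N1 was expected to give way before C8-C5. The forecaster held that so costly a step should have a transition state close to the separated fragments. It expected both bonds to part in a single passage, with no intermediate between.

Two conventions are needed for what comes next. For the energies, barriers are counted from the minimum at the reactant end of the path; unless something else is named they are given in electronic energy, in the gas phase, at B3LYP-D3(BJ)/def2-SVP. For the bonds, by bond order is meant the Wiberg bond order in the IAO basis.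

Where do the two ring bonds stand in the middle of the change? The calculation gives a ring still held at both seams: 50% into the stretch of the path in which the bonds change, the electronic energy at B3LYP-D3(BJ)/def2-SVP in the gas phase stands at 54.1 kcal/mol above the minimum at the reactant end of the path; C7-N1 is 2.21 Å long (bond order 0.45), C8-C5 is 1.99 Å long (0.59).

On the sequence, the blind forecast that C7-N1 would change before C8-C5 along the path has the numbers leaning in its favour: they put C7-N1 ahead, though not by enough on every measure for a firm call.

How high is the top? The calculation gives a barrier of 63.2 kcal/mol in electronic energy above the minimum at the reactant end of the path at B3LYP-D3(BJ)/def2-SVP in the gas phase. On the same geometries the second method gives a barrier of 71.1 kcal/mol in electronic energy above the minimum at the reactant end of the path at ωB97M-V/def2-TZVP//B3LYP-D3(BJ)/def2-SVP in the gas phase. Against this, the blind forecast of 40.0 kcal/mol for the barrier in electronic energy above the minimum at the reactant end of the path at B3LYP-D3(BJ)/def2-SVP in the gas phase came out 23.2 kcal/mol too low.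

Where on the path does that top lie? Here the blind forecast that the transition state would be late holds: judged by how far the bond changes have come, the transition state is late.

Is there a resting place between the two ends? As to the course, the forecast that the path would run in one stage holds: the path runs in one stage.

What remains is to look at the two seams and the energy where the bond changes end. According to the calculation, 99% into the stretch of the path in which the bonds change, the electronic energy at B3LYP-D3(BJ)/def2-SVP in the gas phase stands at 59.6 kcal/mol above the minimum at the reactant end of the path; C7-N1 is 2.73 Å long (bond order 0.05), C8-C5 is 2.61 Å long (0.06).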